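I start from the drawing: `C/[CH:6]=[N+:7]1/CCC(=O)[N-:3]1.C[N:8]=[CH2:5]>>C[C@H:6]1[N:7]2CCC(=O)[N:3]2[CH2:5][N:8]1C`. On the left, C6 carries a methyl group and one hydrogen and is double-bonded to N7, which bears the positive charge. N7 is bonded to N3, which bears the negative charge and is also bonded to a carbonyl carbon. The molecule on the left holds a five-membered ring. In the partner, N8 carries a methyl group and C5 is a methylene end. Two bonds form, C6-N8 and N3-C5. C6-N7 drops to a single bond and N8-C5 drops to a single bond. The product holds two five-membered rings. The step drawn here, read from left to right, is a 1,3-dipolar cycloaddition of an azomethine imine to an imine.

How high is the climb to the saddle point, and which number do I write down for it? Does that number move when vibrations and heat enter the count? And where does the count start?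

One convention comes before any energy: the level is ωB97M-V/def2-TZVP//B3LYP-D3(BJ)/def2-SVP in the gas phase, the energies are given in electronic energy and a barrier is counted from the separated molecules, unless something else is named. On that footing the calculation gives the step a 15.6 kcal/mol barrier at ωB97M-V/def2-TZVP//B3LYP-D3(BJ)/def2-SVP in the gas phase, in electronic energy, above the separated molecules. Zero-point energy comes next, and with it the step has an 18.0 kcal/mol barrier at ωB97M-V/def2-TZVP//B3LYP-D3(BJ)/def2-SVP in the gas phase, in electronic energy with zero-point energy, above the separated molecules. In enthalpy the same saddle point carries a 16.9 kcal/mol barrier at ωB97M-V/def2-TZVP//B3LYP-D3(BJ)/def2-SVP in the gas phase, in enthalpy, above the separated molecules. Free energy is the next kind, and there the step has a 31.5 kcal/mol barrier at ωB97M-V/def2-TZVP//B3LYP-D3(BJ)/def2-SVP in the gas phase, in free energy (harmonic, 1 atm), above the separated molecules. At B3LYP-D3(BJ)/def2-SVP in the gas phase, free energy (harmonic, 1 atm) in place of electronic energy raises the barrier, counted from the separated molecules, by 15.9 kcal/mol.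

The treatment of low modes after Grimme gives each vibration an entropy between that of a harmonic oscillator and that of a free rotor, the softer the vibration the closer to the rotor, and it keeps zero-point energy and enthalpy harmonic. With that treatment the step carries a 31.5 kcal/mol barrier at ωB97M-V/def2-TZVP//B3LYP-D3(BJ)/def2-SVP in the gas phase, in free energy (low modes after Grimme, 1 atm), above the separated molecules. The standard state is the remaining choice, and the step then has a 29.6 kcal/mol barrier at ωB97M-V/def2-TZVP//B3LYP-D3(BJ)/def2-SVP in the gas phase, in free energy (low modes after Grimme, 1 M), above the separated molecules.

All of these count from the separated molecules. The two partners also form a complex, and the count can start there. From that complex, the free-energy count with soft modes treated this way comes to a 26.6 kcal/mol barrier at ωB97M-V/def2-TZVP//B3LYP-D3(BJ)/def2-SVP in the gas phase, in free energy (low modes after Grimme, 1 atm), above the complex of the two partners. The bare electronic count from the same complex comes to a 22.6 kcal/mol barrier at ωB97M-V/def2-TZVP//B3LYP-D3(BJ)/def2-SVP in the gas phase, in electronic energy, above the complex of the two partners.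

Now for the gap between the two zeros with the smaller basis. Counted from the complex of the two partners the barrier in electronic energy at B3LYP-D3(BJ)/def2-SVP in the gas phase is 9.1 kcal/mol higher than counted from the separated molecules. Keep basis-set superposition in mind: with a double-zeta basis, partners that sit close use each other's basis functions, so the complex and the saddle point both come out a few kcal/mol too low relative to the separated molecules.

Where does the step lead? The path has a -21.0 kcal/mol reaction energy at B3LYP-D3(BJ)/def2-SVP in the gas phase, in electronic energy, between the minima at the two ends of the path. The step shows a -25.3 kcal/mol reaction energy at ωB97M-V/def2-TZVP//B3LYP-D3(BJ)/def2-SVP in the gas phase, in electronic energy, between the minima at the two ends of the path. The path computed for this step runs through the exo saddle point.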